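The first reactant, `CC[C:6]#[N+:1][O-:3]`, is a linear unit of three atoms: carbon C6, which carries an ethyl group, is triply bonded to N1, and N1 bears a formal positive charge beside the formally negative oxygen O3. The second reactant, `O=C1[CH:5]=[CH:7]C(=O)C(Br)=C1`, is a six-membered ring with two carbonyl groups and two ring double bonds. One of these double bonds carries bromine on one of its carbons; the other, C7-C5, carries only hydrogen. C7 stands next to the carbonyl group whose other neighbour is the brominated carbon, and C5 stands next to the carbonyl group on the opposite side of the ring. In the labelled form the step reads `CC[C:6]#[N+:1][O-:3].O=C1C=C(Br)C(=O)[CH:7]=[CH:5]1>>CC[C:6]1=[N:1][O:3][C@H:5]2C(=O)C=C(Br)C(=O)[C@@H:7]12`. Two bonds form: C6-C7 is a new bond between carbon atoms, and O3-C5 is a new bond from oxygen to carbon. The bond C6-N1 drops to a double bond, and C7-C5 drops to a single bond. The product `CC[C:6]1=[N:1][O:3][C@H:5]2C(=O)C=C(Br)C(=O)[C@@H:7]12` holds a new five-membered ring joined to the six-membered ring along C7-C5, and the brominated double bond and both carbonyl groups stay as drawn. At the saddle point the reacting atoms form a ring of five atoms. How high is the barrier of this ring closure, and how far does its value depend on the level at which the energy is evaluated? A convention comes before any value: energies are given in electronic energy at B3LYP-D3(BJ)/def2-SVP in the gas phase, unless something else is named, and a barrier is counted from the separated molecules. The saddle point and the minima on both sides were optimised at that level, and every other level enters as a single point on those structures. For the geometry's own level the calculation finds a 1.3 kcal/mol barrier in electronic energy above the separated molecules at B3LYP-D3(BJ)/def2-SVP in the gas phase. The step ends with a reaction energy in electronic energy between the separate, relaxed molecules of the two sides at B3LYP-D3(BJ)/def2-SVP in the gas phase that comes to -35.0 kcal/mol. What remains when the dispersion term is left out of the same level? The answer is an 11.1 kcal/mol barrier in electronic energy above the separated molecules at B3LYP/def2-SVP//B3LYP-D3(BJ)/def2-SVP in the gas phase. Read the other way, at B3LYP-D3(BJ)/def2-SVP, in electronic energy, the D3(BJ) dispersion term lowers the barrier, counted from the separated molecules, by 9.9 kcal/mol. Next comes the other basis set under the same functional with its dispersion term, which yields a 0.3 kcal/mol barrier in electronic energy above the separated molecules at B3LYP-D3(BJ)/6-31G(d)//B3LYP-D3(BJ)/def2-SVP in the gas phase. As for the shift, in electronic energy in the gas phase, the change from B3LYP-D3(BJ)/def2-SVP to B3LYP-D3(BJ)/6-31G(d)//B3LYP-D3(BJ)/def2-SVP moves the barrier, counted from the separated molecules, by 1.0 kcal/mol, which counts as about the same. Two further levels are left. For the first of them, in electronic energy in the gas phase, the change from B3LYP-D3(BJ)/def2-SVP to ωB97X-D/def2-SVP//B3LYP-D3(BJ)/def2-SVP raises the barrier, counted from the separated molecules, by 3.7 kcal/mol. The resulting value is a 4.9 kcal/mol barrier in electronic energy above the separated molecules at ωB97X-D/def2-SVP//B3LYP-D3(BJ)/def2-SVP in the gas phase. For the second, in electronic energy in the gas phase, the change from B3LYP-D3(BJ)/def2-SVP to M06-2X/def2-TZVP//B3LYP-D3(BJ)/def2-SVP raises the barrier, counted from the separated molecules, by 8.6 kcal/mol. The single point there comes out as a 9.8 kcal/mol barrier in electronic energy above the separated molecules at M06-2X/def2-TZVP//B3LYP-D3(BJ)/def2-SVP in the gas phase.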